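Notes on this one. Reading off `C[c:3]1[n:4][n:2][cH:5][n:11][n:1]1.C1CC([CH:7]=[CH2:10])C1>>C[C@@:3]12[N:4]=[N:2][C@@H:5]([N:11]=[N:1]1)[C@H:7](C1CCC1)[CH2:10]2`, here are the groups at the reacting atoms: C3 carries a methyl group, C5 a hydrogen, C7 a hydrogen and a cyclobutyl group, and C10 two hydrogens. As drawn, from left to right, this step is a Diels-Alder reaction of an azine with an alkene.

The azine is `C[c:3]1[n:4][n:2][cH:5][n:11][n:1]1`, a six-membered ring of four nitrogens and two carbons: a tetrazine with one methyl group. The alkene is `[CH2:10]=[CH:7]C1CCC1`, vinylcyclobutane, a cyclobutane ring with a vinyl group on it. Walking round the azine ring from C3 gives N4, N2, C5, N11, N1 and back to C3. C3 and C5 stand across the ring from each other, with the nitrogen pair N4 and N2 on one side and the pair N1 and N11 on the other. The nitrogens carry no substituents. The double bond of the alkene runs between C7, the carbon bearing the cyclobutyl group, and C10, the methylene end.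

Two bonds form. C3-C10 joins the methyl-bearing ring carbon to the methylene end, and C5-C7 joins the hydrogen-bearing ring carbon to the carbon with the cyclobutyl group. C10-C7 drops to a single bond. In the azine ring, C3-N1, C3-N4, N2-C5 and N11-C5 each drop to a single bond. N1-N11 rises to a double bond, and N4-N2 rises to a double bond.

The product, `C[C@:3]12[CH2:10][C@@H:7](C3CCC3)[C@H:5]([N:11]=[N:1]1)[N:2]=[N:4]2`, is bicyclic: C3 and C5 are now bridgeheads, linked by three bridges of two atoms each, namely N4 and N2, N1 and N11, and C10 and C7. C3 bears its methyl group, N1, N4 and C10; C5 bears its hydrogen, N2, N11 and C7. C7 now holds C5, C10, a hydrogen and the cyclobutyl group, and C10 is a methylene between C3 and C7.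

In this class two molecules meet at the saddle point; level, geometries and harmonic frequencies: B3LYP-D3(BJ)/def2-SVP, gas phase; both barriers count from the separated molecules. The energy that vibrations keep at absolute zero, the zero-point energy, differs between starting point and saddle point: that difference is added. This reaction's barrier: 7.6 kcal/mol in electronic energy, 9.6 kcal/mol with zero-point energy; the correction is +2.0 kcal/mol. In the 223 reactions counted for this class the median correction is +1.8 kcal/mol, four in five from +1.5 kcal/mol to +2.1 kcal/mol. A margin of 0.3 kcal/mol around the electronic barrier plus 1.8 kcal/mol took in at least four in five of these reactions: keep it for a further reaction. Here: 7.6 kcal/mol plus 1.8 kcal/mol makes 9.4 kcal/mol, against 9.6 kcal/mol computed: 0.2 kcal/mol apart, inside the margin.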